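The forecaster could see the drawn structures, the bonds that change, the level and the medium; no energy, length or bond order of the calculation was available to it. The reactant `O/[CH:8]=[CH:9]/[N:4]=[N+:3]=[CH-:5]` is an open chain. At one end stands C5, drawn with a formal negative charge, joined to N3, which is drawn with a formal positive charge. N3 is joined to N4, N4 to C9, and C9 by a double bond to C8, which bears the hydroxyl group. In the product `O[CH:8]1[CH:5]=[N:3][N:4]=[CH:9]1` the chain has become a ring of five atoms. C8-C5 forms, C8-C9 drops to a single bond, C9-N4 rises to a double bond, and N4-N3 drops to a single bond. C8 ends with four single bonds, still carrying the hydroxyl group.

The forecaster reasoned that this is a ring closure of six electrons, four from the unit of C5, N3 and N4 and two from the double bond at C8. It reasoned that the oxygen lone pair pushes density onto C8 (a mistake, since in an enol that density goes to the far carbon, here C9), and that C5 is rich in electrons as well. To the forecaster, on that view of C8, this was a mismatch, so the barrier should be raised above that of a vinyl group without such a substituent. Against this, the forecaster argued that the step is strongly driven, since a dipole of high energy would be exchanged for two ordinary carbon-nitrogen double bonds and a new carbon-carbon single bond. A closure with such a driving force should have its transition state shifted toward the reactant, and the forming bond was expected to be still long there.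

Now the calculation. The reacting atoms form a ring of five atoms at the transition state, and along the path the bonds change in one stage. For the energies, the level is ωB97M-V/def2-TZVP//B3LYP-D3(BJ)/def2-SVP in the gas phase and the energies are given in electronic energy, unless something else is named; a barrier is counted from the minimum at the reactant end of the path. The climb from the open chain comes out as a barrier of 13.8 kcal/mol in electronic energy above the minimum at the reactant end of the path at ωB97M-V/def2-TZVP//B3LYP-D3(BJ)/def2-SVP in the gas phase. On the height of this climb, the blind forecast of 17.0 kcal/mol for the barrier in electronic energy above the minimum at the reactant end of the path at ωB97M-V/def2-TZVP//B3LYP-D3(BJ)/def2-SVP in the gas phase lies 3.2 kcal/mol over the calculated value. The closure ends with a reaction energy of -42.3 kcal/mol in electronic energy between the minima at the two ends of the path at ωB97M-V/def2-TZVP//B3LYP-D3(BJ)/def2-SVP in the gas phase.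

The next question is the distance between the two carbon ends. The optimised saddle point has C8-C5 measuring 2.41 Å at the transition state. The forecast of 2.18 Å for C8-C5 is 0.23 Å shorter than the calculated value. In the closed ring the calculation finds C8-C5 measuring 1.51 Å at the product end of the path.

How far have the bonds come at the saddle point? Throughout, bond orders are Wiberg bond orders in the IAO basis and charges are IAO charges, at B3LYP-D3(BJ)/def2-SVP. The new bond appears as C8-C5 with a bond order of 0.31 at the transition state, and C8-C5 stands at 25% of its change in bond order. The three bonds of the chain stand as C8-C9 with a bond order of 1.43, C9-N4 with a bond order of 1.39 and N4-N3 with a bond order of 1.36. As to the position of the saddle point along the path, the blind forecast that the transition state would be early holds: the transition state is early.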